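`CO[C:8]1=[C:10](C)[C@@H:11]2[CH:5]=[C:6](C)[C@H:4]1[O:9][C:7]2=O>>CO[c:8]1[cH:4][c:6](C)[cH:5][cH:11][c:10]1C.O=[C:7]=[O:9]`

`C[C:6]1=[CH:5][C@@H:11]2[C:7](=O)[O:9][C@H:4]1[C:8](Br)=[C:10]2C>>C[c:6]1[cH:5][cH:11][c:10](C)[c:8](Br)[cH:4]1.O=[C:7]=[O:9]`

The two reactions shown share their class: either one, taken from left to right as drawn, is a retro-Diels-Alder loss of carbon dioxide from the bicyclic adduct of a 2-pyrone and an alkyne.

The methoxy member and the bromo member start from one skeleton, a six-membered carbon ring spanned by a lactone bridge. On the left-hand side of each stands that single bicyclic molecule: the bridge runs from C4 through O9 and the carbonyl carbon C7 to C11, and the ring holds two double bonds, C5-C6 and C10-C8. On the right-hand side of each stand two molecules, carbon dioxide and a benzene ring bearing two methyl groups and one further group. In both members C11-C7 and C4-O9 break. No pair of atoms that is apart on the left-hand side is joined on the right-hand side. O9-C7 rises to a double bond in the carbon dioxide. C11-C5, C11-C10, C6-C4 and C4-C8 gain double-bond character, and C5-C6 and C10-C8 become ring bonds of the benzene ring. The one changed group is the methoxy group of the methoxy member and the bromine atom of the bromo member. On the left-hand side it sits on C8, next to C4, which loses O9, and two bonds from C11. On the right-hand side it sits on the ring carbon C8, between C4 and C10.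

Lower means more negative or less positive, and a lower member is named only where the two differ by more than 1.0 kcal/mol; the structures of reactants and products were optimised once, at B3LYP-D3(BJ)/def2-SVP, and their harmonic frequencies come from that level too; the four reaction energies are computed at B3LYP-D3(BJ)/def2-SVP for the gas phase; either member's reaction energy is a difference between the separate, relaxed molecules of the two sides: right-hand side less left-hand side; the conditions behind a free energy are an ideal gas at 1 atm for each molecule, and 298.15 K; both reactions split one molecule into two; the entropy gained with the new free motion enters only the free energy, with a minus sign. The methoxy member has a reaction energy of -47.9 kcal/mol in electronic energy, the bromo member one of -44.3 kcal/mol; the difference comes to 3.6 kcal/mol, and the lower value belongs to the methoxy member. For the reaction energy in free energy the calculation returns -61.4 kcal/mol for the methoxy member and -59.2 kcal/mol for the bromo member; the two differ by 2.2 kcal/mol, with the methoxy member the lower. On paper, the bromo member's reaction forwards and the methoxy member's backwards add up to an exchange, whose energy is the bromo member's reaction energy less the methoxy member's. From electronic energy to free energy, -13.5 kcal/mol is the shift of the methoxy member's reaction energy and -14.9 kcal/mol that of the bromo member's; with its sign, the difference is +3.6 kcal/mol before and +2.2 kcal/mol after the change, 1.4 kcal/mol apart. Within the class (326 counted pairs from 245 reactions), one reaction energy shifts by 13.4 kcal/mol and a pair's difference by 0.4 kcal/mol (median sizes); in eight pairs out of ten the difference changes by 0.8 kcal/mol at most; a lower member can be named in electronic energy in 247 pairs: in free energy the same member is lower in 213, the other in none, and the call is too close in 34; that count includes this pair. Given a further pair from this class, the difference in free energy can be put equal to the one in electronic energy, a rule that is off by 0.8 kcal/mol or less eight times out of ten; the ranking is kept in 213 of 247 ranked pairs; the 0.4 kcal/mol of a difference compares with 13.4 kcal/mol for a reaction energy on its own: at least double; agreement between the two settings is counted; the accuracy of the harmonic treatment is a separate matter. The rule, applied to this pair, misses by 1.4 kcal/mol, outside the 0.8 kcal/mol allowed; in electronic energy as in free energy, the lower reaction energy belongs to the methoxy member.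

How often such an estimate holds was counted on some computed cases of the class; for further cases it may hold less often.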